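We start with what sits where in `CO[C:2]([O:8][CH2:9][C:7](Oc1ccccc1)=[CH2:1])=[S:5]>>CO[C:2](=[O:8])[S:5][CH2:1][C:7](Oc1ccccc1)=[CH2:9]`. On the left, C2 carries a methoxy group, a double bond to S5 and a single bond to O8. O8 leads to the methylene carbon C9, and C9 is joined to C7, which bears a phenoxy group and a double bond to the terminal methylene carbon C1.

As drawn, from left to right, this step is a concerted [3,3] rearrangement of an O-allylic thiono compound to the S-allylic thiolo compound.

As drawn, S5-C1 forms and O8-C9 breaks, while C2-O8 rises to a double bond, S5-C2 drops to a single bond, C9-C7 rises to a double bond and C7-C1 drops to a single bond. The six atoms C2, O8, C9, C7, C1 and S5 make up the reacting ring, and at the saddle point they lie as a chair.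

What should we make of this from the structures alone? The forecaster reasoned that a carbon-oxygen pi bond would be much stronger than the carbon-sulfur pi bond it replaces. It expected the exchange of sigma bonds to oppose this less strongly, and it concluded that the step should run clearly downhill. The forecaster judged that the phenoxy group would leave the reaction energy little changed. The forecaster expected the methoxy group to make the sulfur more nucleophilic and so lower the barrier. It reasoned that the phenoxy group would stabilise partial positive character on C7 and lower the barrier somewhat, but the premise is mistaken, since allylic positive charge spreads over the end carbons, here C1 and C9, and not onto the middle carbon, C7.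

How high is the climb? Barriers are counted from the reactant at its lowest located minimum; unless something else is named they are given in electronic energy, in the gas phase, at ωB97M-V/def2-TZVP//B3LYP-D3(BJ)/def2-SVP. The calculation gives a 34.9 kcal/mol barrier in electronic energy above the reactant at its lowest located minimum at ωB97M-V/def2-TZVP//B3LYP-D3(BJ)/def2-SVP in the gas phase. The blind forecast of 24.0 kcal/mol for the barrier in electronic energy above the reactant at its lowest located minimum at ωB97M-V/def2-TZVP//B3LYP-D3(BJ)/def2-SVP in the gas phase came out 10.9 kcal/mol too low.

Now we walk through the kinds of energy. Next on the board comes a 33.1 kcal/mol barrier in electronic energy with zero-point energy above the reactant at its lowest located minimum at ωB97M-V/def2-TZVP//B3LYP-D3(BJ)/def2-SVP in the gas phase. The enthalpy of activation is the enthalpy of the saddle point minus that of the reactant, with vibrational and thermal terms included and entropy left out. For this quantity we write a 33.0 kcal/mol barrier in enthalpy above the reactant at its lowest located minimum at ωB97M-V/def2-TZVP//B3LYP-D3(BJ)/def2-SVP in the gas phase. Free energy comes in as a 32.6 kcal/mol barrier in free energy (harmonic, 1 atm) above the reactant at its lowest located minimum at ωB97M-V/def2-TZVP//B3LYP-D3(BJ)/def2-SVP in the gas phase, and beside it we put a 32.6 kcal/mol barrier in free energy (harmonic, 1 M) above the reactant at its lowest located minimum at ωB97M-V/def2-TZVP//B3LYP-D3(BJ)/def2-SVP in the gas phase. The low modes give us another line, a 32.9 kcal/mol barrier in free energy (low modes after Grimme, 1 atm) above the reactant at its lowest located minimum at ωB97M-V/def2-TZVP//B3LYP-D3(BJ)/def2-SVP in the gas phase, with a 32.9 kcal/mol barrier in free energy (low modes after Grimme, 1 M) above the reactant at its lowest located minimum at ωB97M-V/def2-TZVP//B3LYP-D3(BJ)/def2-SVP in the gas phase under it.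

Now we keep the saddle point and the minima and change the level. The barrier in electronic energy above the reactant at its lowest located minimum in the gas phase, always with the saddle point and the minima on both sides as optimised at B3LYP-D3(BJ)/def2-SVP, comes to 29.0 kcal/mol at B3LYP-D3(BJ)/def2-SVP, 37.3 kcal/mol at M06-2X/6-31G(d), 36.4 kcal/mol at ωB97X-D/def2-SVP, 34.4 kcal/mol at ωB97X-D/def2-TZVP and 34.9 kcal/mol at ωB97M-V/def2-TZVP. We take the steps away from the geometry's own level one at a time. Going from B3LYP-D3(BJ)/def2-SVP to M06-2X/6-31G(d)//B3LYP-D3(BJ)/def2-SVP, in electronic energy in the gas phase, raises the barrier, counted from the reactant at its lowest located minimum, by 8.3 kcal/mol. Likewise, going from B3LYP-D3(BJ)/def2-SVP to ωB97X-D/def2-SVP//B3LYP-D3(BJ)/def2-SVP, in electronic energy in the gas phase, raises the barrier, counted from the reactant at its lowest located minimum, by 7.4 kcal/mol. And going from B3LYP-D3(BJ)/def2-SVP to ωB97X-D/def2-TZVP//B3LYP-D3(BJ)/def2-SVP, in electronic energy in the gas phase, raises the barrier, counted from the reactant at its lowest located minimum, by 5.4 kcal/mol.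

Last comes the medium. Going from the gas phase to a conductor-like polarizable continuum model of acetonitrile at B3LYP-D3(BJ)/def2-SVP, in electronic energy, lowers the barrier, counted from the reactant at its lowest located minimum, by 1.5 kcal/mol, and going from the gas phase to the SMD (solvation model based on density) continuum model of acetonitrile at B3LYP-D3(BJ)/def2-SVP, in electronic energy, lowers the barrier, counted from the reactant at its lowest located minimum, by 1.4 kcal/mol. Then we try the second solvent. Going from the gas phase to a conductor-like polarizable continuum model of toluene at B3LYP-D3(BJ)/def2-SVP, in electronic energy, moves the barrier, counted from the reactant at its lowest located minimum, by 0.8 kcal/mol, which counts as about the same, and going from the gas phase to the SMD (solvation model based on density) continuum model of toluene at B3LYP-D3(BJ)/def2-SVP, in electronic energy, moves the barrier, counted from the reactant at its lowest located minimum, by 0.9 kcal/mol, which counts as about the same.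

Where does the step lead? The path ends with a -14.6 kcal/mol reaction energy in electronic energy between the minima at the two ends of the path at ωB97M-V/def2-TZVP//B3LYP-D3(BJ)/def2-SVP in the gas phase. Beside it stands a -13.4 kcal/mol reaction energy in electronic energy between the minima at the two ends of the path at B3LYP-D3(BJ)/def2-SVP in the gas phase. The last entry is a -17.5 kcal/mol reaction energy in electronic energy between the separate, relaxed molecules of the two sides at ωB97M-V/def2-TZVP//B3LYP-D3(BJ)/def2-SVP in the gas phase. The blind forecast of -18.0 kcal/mol for the reaction energy in electronic energy between the separate, relaxed molecules of the two sides at ωB97M-V/def2-TZVP//B3LYP-D3(BJ)/def2-SVP in the gas phase came out 0.5 kcal/mol too low, which counts as a hit.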